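In the reactant `C/[CH:1]=[CH:8]\[CH2:5][O:4]/[CH:2]=[CH:6]/C1CCCC1` an ether oxygen, O4, joins two alkene units. On one side O4 is bonded to the methylene carbon C5, which is bonded to C8, and C8 is double-bonded to C1, a carbon that bears a methyl group. On the other side O4 is bonded to C2, and C2 is double-bonded to C6, a carbon that bears a cyclopentyl ring. The product `C[C@H:1]([CH:8]=[CH2:5])[C@H:6](C1CCCC1)[CH:2]=[O:4]` is an aldehyde in which C1 and C6 are joined and both are stereocentres. Reading one drawing against the other gives the changes. C6-C1 forms as a new bond. O4-C5 breaks. C2-O4 rises to a double bond, and C5-C8 rises to a double bond. C6-C2 drops to a single bond, and C8-C1 drops to a single bond. The six reacting atoms form a ring of six atoms at the transition state, and its shape on this path is a boat.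

From the structures alone, the forecaster reasoned that all six changes would take place in one pericyclic event, so that the path should have one transition state and no intermediate. The forecaster argued that the oxygen lone pairs and the growing carbonyl group would support a loosening of the carbon-oxygen bond, so O4-C5 was expected to change before C6-C1. The forecaster thought that breaking and forming would be comparably advanced at the top, so the transition state should lie midway along the path. For the height, the forecaster reasoned that alkyl groups on both termini would offer no stabilising conjugation, and that the barrier should therefore sit where unactivated rearrangements of this kind sit. The forecaster expected the boat to bring the methyl and cyclopentyl termini over one another in an eclipsed way, which should push the barrier up further.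

Two conventions come before the numbers: unless something else is named, an energy here is an electronic energy at B3LYP-D3(BJ)/def2-SVP in the gas phase, and a barrier is counted from the minimum at the reactant end of the path, and the bond orders are of Wiberg's kind, in the IAO basis. The place to look at on the way from the reactant end is the top of the profile, with attention to the carbon-carbon and carbon-oxygen distances across the ring: at 39% of the stretch of the path in which the bonds change the electronic energy at B3LYP-D3(BJ)/def2-SVP in the gas phase is 31.2 kcal/mol above the minimum at the reactant end of the path, with C6-C1 at 2.52 Å (bond order 0.25), O4-C5 at 2.05 Å (0.34). By these bond orders, breaking has gone further than forming at this point, whereas the forecaster had expected the two to be comparably advanced. This point is the saddle point itself, and the calculation gives a barrier in electronic energy above the minimum at the reactant end of the path at B3LYP-D3(BJ)/def2-SVP in the gas phase that comes to 31.2 kcal/mol. A single-point energy on the same geometries yields a barrier in electronic energy above the minimum at the reactant end of the path at ωB97M-V/def2-TZVP//B3LYP-D3(BJ)/def2-SVP in the gas phase that comes to 38.1 kcal/mol. On the height of the climb, the blind forecast of 33.0 kcal/mol for the barrier in electronic energy above the minimum at the reactant end of the path at B3LYP-D3(BJ)/def2-SVP in the gas phase was 1.8 kcal/mol too high, which counts as a hit. As to where the top lies, the blind forecast that the transition state would be central holds: judged by how far the bond changes have come, the transition state is central.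

What remains to look at is the product side, where the same two distances and bond orders can be read again: at 73% of the stretch of the path in which the bonds change the electronic energy at B3LYP-D3(BJ)/def2-SVP in the gas phase is 21.4 kcal/mol above the minimum at the reactant end of the path, with C6-C1 at 2.10 Å (bond order 0.65), O4-C5 at 2.40 Å (0.07). Concerning the sequence of the two bonds, the blind forecast that O4-C5 would change before C6-C1 along the path holds: along the path O4-C5 changes before C6-C1. The forecast that the path would run in one stage holds: the path runs in one stage.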